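Student: If I see only the two drawn structures of this rearrangement, how high is its barrier and what does its transition state look like?

Tutor: Let us begin where the forecaster began. On seeing the structures, the forecaster thought of a product that would be costly to make. It reasoned that turning the amide into an imidate should cost energy. It reasoned further that a double bond forced into a three-membered ring should cost still more. The forecaster judged that nothing in the starting molecule would prepare for the change: the alkyne was thought to be unactivated, and the bond from nitrogen to the methylene carbon was thought to have no help in leaving.

Before we follow that reasoning further, look at the drawing itself. The reactant is `[O:6]=[CH:5][NH:2][CH2:9][C:7]#[CH:3]` and the product is `[H]/[N:2]=[CH:5]/[O:6][C:7]1=[CH:3][CH2:9]1`. The methylene carbon C9 is bonded to N2 on one side and to the alkyne carbon C7 on the other. N2-C9 breaks. O6-C7 forms, which ties the formyl oxygen to the inner alkyne carbon. C9-C3 forms, and C9, C7 and C3 then make up the three-membered ring of the product. In the drawing the formyl carbon C5 changes its double bond from O6 to N2, and the triple bond of the alkyne becomes the double bond of the small ring. At the saddle point the reacting atoms form a ring of six atoms.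

From here the forecaster argued toward its guesses. It reasoned that the product should lie high in energy and that the alkyne would have to bend sharply at both ends. The forecaster concluded that the transition state should therefore be late. It expected both new bonds to be already rather short there, and it expected the two to have about the same length. For the barrier, the forecaster reasoned that the molecule would have to pay for cleaving the nitrogen-carbon bond, for bending the alkyne and for building the small ring before the new bonds could give much back. It expected a height beyond anything that heating could supply.

Now the calculation, beginning with geometry. The ring-closing contact is found as C9-C3 at 2.21 Å at the transition state, on its way to C9-C3 at 1.54 Å at the product end of the path. For this carbon-carbon distance, the blind forecast of 1.95 Å for C9-C3 at the transition state was 0.26 Å too short. The optimised saddle point has O6-C7 at 1.49 Å, and the finished bond is O6-C7 at 1.35 Å at the product end of the path. The blind forecast of 2.00 Å for O6-C7 at the transition state was 0.51 Å too long. The departing bond is found as N2-C9 at 2.05 Å, starting from N2-C9 at 1.45 Å at the reactant end of the path.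

How far has each bond come? A word on the measures: bond orders are Wiberg bond orders in the IAO basis and charges are IAO charges, at B3LYP-D3(BJ)/def2-SVP. By these, C9-C3 stands at 43% of its change in bond order at the transition state, while O6-C7 stands at 74% of its change in bond order. For the bond that is given up, N2-C9 stands at 62% of its change in bond order. In the calculation, on average the three forming and breaking bonds stand at 59% of their change in bond order. As to where the saddle point lies between the two ends, the blind forecast that the transition state would be late does not hold: the transition state is central.

That leaves the energy, and a convention goes in front of it: unless something else is named, an energy here is an electronic energy at M06-2X/def2-TZVP on geometries from B3LYP-D3(BJ)/def2-SVP in the gas phase, and a barrier is counted from the minimum at the reactant end of the path. The product end of the path comes with a reaction energy of 33.9 kcal/mol in electronic energy between the minima at the two ends of the path at M06-2X/def2-TZVP//B3LYP-D3(BJ)/def2-SVP in the gas phase. The climb to the saddle point is computed as a barrier in electronic energy above the minimum at the reactant end of the path at M06-2X/def2-TZVP//B3LYP-D3(BJ)/def2-SVP in the gas phase that comes to 84.9 kcal/mol. On that height, the blind forecast of 70.0 kcal/mol for the barrier in electronic energy above the minimum at the reactant end of the path at M06-2X/def2-TZVP//B3LYP-D3(BJ)/def2-SVP in the gas phase was 14.9 kcal/mol too low.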